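A: Take the reactant as drawn, `[H]/[N:3]=[N:6]/C(N)=[C:8](/O)[NH:9]C`. C8 carries a hydroxy group and the methylamino nitrogen N9. It is doubly bonded to a central carbon that bears an amino group. That central carbon also holds N6, and N6 is doubly bonded to N3, which carries a hydrogen.

B: And the product?

A: `[H]/[O+]=[C-:8]/C(=[NH2+])[N:6]([NH-:3])[NH:9]C`. N9 now sits on N6 with its methyl group and its hydrogen still attached. C8 keeps only the hydroxy oxygen and the central carbon as neighbours. Formal charges appear on the oxygen, on C8, on the amino nitrogen and on N3.

B: So which bonds have to change?

A: N9-N6 forms and N9-C8 breaks. The drawing also shows that N6-N3 drops to a single bond, as does the bond from C8 to the central carbon, while the bonds from C8 to the oxygen and from the central carbon to the amino nitrogen rise to double bonds. The reacting atoms close a ring of four atoms at the transition state, with the central carbon as the corner between C8 and N6.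

B: What would one expect from the structures alone?

A: The forecaster reasoned that a four-membered migration would be costly. It reasoned that N9 would have to serve two centres at once with one lone pair. The forecaster thought that the separated charges of the product would add to the cost, and it guessed the barrier from these two points. The forecaster judged that the product would be poorly stabilised, so it expected a late transition state. It expected the cleavage at C8 to come before the new nitrogen-nitrogen bond. It also expected a single concerted stage through one transition state.

B: Before any number, the conventions.

A: For the energies, what follows is electronic energy at B3LYP-D3(BJ)/def2-SVP in the gas phase wherever nothing else is named, with each barrier counted from the minimum at the reactant end of the path. For the bonds, the bond orders are of Wiberg's kind, in the IAO basis.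

B: Then walk the path from the reactant end. Where does N9 stand between its two partners at a point near the start?

A: The calculation gives this much: at 25% of the stretch of the path in which the bonds change the electronic energy at B3LYP-D3(BJ)/def2-SVP in the gas phase is 44.7 kcal/mol above the minimum at the reactant end of the path, with N9-N6 at 2.14 Å (bond order 0.16), N9-C8 at 1.43 Å (1.02).

B: Next I would look at the top of the profile. Where is it?

A: By the calculation, the transition state lies at 68% of the stretch of the path in which the bonds change. Look at the same two contacts of N9 there: at 68% of the stretch of the path in which the bonds change the electronic energy at B3LYP-D3(BJ)/def2-SVP in the gas phase is 90.0 kcal/mol above the minimum at the reactant end of the path, with N9-N6 at 1.48 Å (bond order 0.85), N9-C8 at 2.11 Å (0.36).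

B: What about its position, then?

A: On that question, the blind forecast that the transition state would be late holds: judged by how far the bond changes have come, the transition state is late.

B: Does anything interrupt the path between the two ends?

A: On the shape of the path, the forecast that the path would run in one stage holds: the path runs in one stage.

B: And the sequence of the two bond changes?

A: The calculation marks a midpoint for each bond: N9-N6 is half changed at 47% of the stretch of the path in which the bonds change, and N9-C8 is half changed at 56% of that stretch. On the sequence, the blind forecast that N9-C8 would change before N9-N6 along the path has the numbers leaning against it: they put N9-N6 ahead, though not by enough on every measure for a firm call.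

B: Now the height of the climb.

A: The calculation gives a barrier of 90.0 kcal/mol in electronic energy above the minimum at the reactant end of the path at B3LYP-D3(BJ)/def2-SVP in the gas phase. On the same geometries the second method gives a barrier of 88.2 kcal/mol in electronic energy above the minimum at the reactant end of the path at ωB97M-V/def2-TZVP//B3LYP-D3(BJ)/def2-SVP in the gas phase.

B: How does the guessed height compare?

A: On the height, the blind forecast of 52.0 kcal/mol for the barrier in electronic energy above the minimum at the reactant end of the path at B3LYP-D3(BJ)/def2-SVP in the gas phase came out 38.0 kcal/mol too low.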